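The step is drawn as `CC[C:9]#[N+:1][CH-:4]/[C:6](C(F)(F)F)=[N:3]/C>>CC[c:9]1[n:1][cH:4][c:6](C(F)(F)F)[n:3]1C`. The step drawn here, read from left to right, is a ring closure of a C-imidoyl nitrile ylide to an imidazole. On the left, C9 carries an ethyl group and is triply bonded to N1, which bears the formal positive charge. N1 is also bonded to C4, a carbon with one hydrogen and the formal negative charge. C4 is bonded to C6, which carries a trifluoromethyl group and is doubly bonded to N3, and N3 carries a methyl group. The reactant is an open chain with no ring. The product is a neutral imidazole, with one five-membered ring and no formal charges. In this ring, C9 stands between N1 and N3, and C6 stands between C4 and N3. C9-N3 is the new bond, and no bond between two atoms is gone. C9, bonded to two atoms in the reactant, is bonded to three in the product. N3, likewise bonded to two atoms on the left, is bonded on the right to C6, C9 and the methyl carbon. C6-N3 drops to a single bond. C4-C6 rises to a double bond. C9-N1, triple in the reactant, is drawn double in the product. Both levels are run on one set of geometries, from B3LYP-D3(BJ)/def2-SVP; the energies are electronic, in the gas phase; by reaction energy is meant the difference between the reactant and the product, each at its lowest located minimum. From B3LYP-D3(BJ)/def2-SVP to B3LYP-D3(BJ)/def2-TZVP this step's reaction energy goes from -63.4 kcal/mol to -60.5 kcal/mol: the reaction energy shifts by +2.9 kcal/mol. Among the 77 steps counted for this class, the same change of level shifts the reaction energy by +2.9 kcal/mol in the median, by +2.5 kcal/mol to +3.7 kcal/mol in eight of ten; among those counted, this step lies inside that span. As to a further step of the class, the reaction energy at B3LYP-D3(BJ)/def2-TZVP is estimated as the one at B3LYP-D3(BJ)/def2-SVP plus 2.9 kcal/mol, usually to within 0.8 kcal/mol, that span's farthest reach from its median; the margin tells how well the one level can stand in for the other in this class, not how accurate either is. Worked on this step, -63.4 kcal/mol plus 2.9 kcal/mol makes -60.5 kcal/mol: the value at B3LYP-D3(BJ)/def2-TZVP, to the tenth; if the 2.9 kcal/mol is left out, the gap comes to 2.9 kcal/mol.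

How often such an estimate holds was counted on some computed cases of the class; for further cases it may hold less often.

With the geometries unchanged, a better level, ωB97M-V/def2-TZVP, gives this step a reaction energy of -70.5 kcal/mol.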